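`CO[c:5]1[cH:4][cH:3]o[cH:9]1.C1COC([CH:1]=[O:8])O1`

Six atoms make up the ring in which the bonds change, C9, C5, C4, C3, O8 and C1, in the reaction `CO[c:5]1[cH:4][cH:3]o[cH:9]1.C1COC([CH:1]=[O:8])O1>>CO[C:5]1=[CH:4][C@H:3]2O[C@@H:9]1[C@H:1](C1OCCO1)[O:8]2`. As drawn, from left to right, this step is a hetero-Diels-Alder reaction of a diene with a heterodienophile.

The diene is `CO[c:5]1[cH:4][cH:3]o[cH:9]1`: C9 and C3 are the two ring carbons attached to the ring oxygen, and C5, next to C9, carries the methoxy group. The heterodienophile is `[O:8]=[CH:1]C1OCCO1`, whose C1 is doubly bonded to O8 and also carries a five-membered ring with two oxygens. Two bonds form, C9-C1 and C3-O8. C1-O8 drops to a single bond, as do C9-C5 and C4-C3, while C5-C4 rises to a double bond. In the product `CO[C:5]1=[CH:4][C@H:3]2O[C@@H:9]1[C@H:1](C1OCCO1)[O:8]2` the former ring oxygen of the diene still links C3 and C9, and the methoxy group remains on C5. The transition state of this path is exo.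

How high is the saddle point that separates these structures, and how far does that figure move when the level of theory changes? What follows is electronic energy at ωB97M-V/def2-TZVP on geometries from B3LYP-D3(BJ)/def2-SVP in the gas phase, with each barrier counted from the separated molecules, wherever nothing else is named. On this basis, the step faces a barrier of 15.2 kcal/mol above the separated molecules, in electronic energy at ωB97M-V/def2-TZVP//B3LYP-D3(BJ)/def2-SVP in the gas phase.

The same structures can then be taken through the other levels. On the geometries optimised at B3LYP-D3(BJ)/def2-SVP, the saddle point's and those of the minima on both sides, the barrier in electronic energy above the separated molecules in the gas phase comes to 13.0 kcal/mol at B3LYP-D3(BJ)/def2-SVP, 11.9 kcal/mol at B3LYP-D3(BJ)/6-31G(d), 16.7 kcal/mol at M06-2X/def2-TZVP and 15.2 kcal/mol at ωB97M-V/def2-TZVP. The level of the geometries serves as the reference for two shifts. From B3LYP-D3(BJ)/def2-SVP to B3LYP-D3(BJ)/6-31G(d)//B3LYP-D3(BJ)/def2-SVP the barrier, counted from the separated molecules, falls by 1.1 kcal/mol; both barriers are in electronic energy in the gas phase. Against that same reference, from B3LYP-D3(BJ)/def2-SVP to M06-2X/def2-TZVP//B3LYP-D3(BJ)/def2-SVP the barrier, counted from the separated molecules, rises by 3.7 kcal/mol; both barriers are in electronic energy in the gas phase.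

Where does the step lead once the new ring has closed? The step shows a reaction energy of 0.9 kcal/mol between the minima at the two ends of the path, in electronic energy at B3LYP-D3(BJ)/def2-SVP in the gas phase. The path has a reaction energy of -5.7 kcal/mol between the minima at the two ends of the path, in electronic energy at ωB97M-V/def2-TZVP//B3LYP-D3(BJ)/def2-SVP in the gas phase.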